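`CC/[CH:3]=[N+:9](/C)[O-:8].FC(F)(F)[C:5]#[CH:4]>>CC[C@@H:3]1[N:9](C)[O:8][C:5](C(F)(F)F)=[CH:4]1`

`C/[N+:9]([O-:8])=[CH:3]/C#N.FC(F)(F)[C:5]#[CH:4]>>C[N:9]1[O:8][C:5](C(F)(F)F)=[CH:4][C@@H:3]1C#N`

The two reactions shown share their class: either one, taken from left to right as drawn, is a 1,3-dipolar cycloaddition of a nitrone to an alkyne.

One group separates the two reactions: C3 bears an ethyl group in the ethyl member and a cyano group in the cyano member. On the left-hand side of each stand a nitrone and the same alkyne. In the nitrone, C3 is double-bonded to N9, which also carries a methyl group and O8; N9 has a formal positive charge and O8 a formal negative one. In the alkyne, C4 and C5 are triply bonded, C4 carries a hydrogen and C5 bears the trifluoromethyl group. On the right-hand side of each stands one molecule, a five-membered ring of C3, N9, O8, C5 and C4, with the formal charges gone. The right-hand side has two bonds that the left-hand side lacks: C3-C4 forms and O8-C5 forms. No bond is gone outright. C3-N9 drops to a single bond, and C4-C5, triple on the left, stands as a double bond on the right. The changed group sits directly on C3, an atom whose bonds change: on the left on the nitrone carbon, double-bonded to N9, and on the right on the ring carbon between N9 and C4.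

Reactants and products keep the structures optimised at B3LYP-D3(BJ)/def2-SVP, at whichever level their energy is computed; reaction energies are ranked with their signs, the more negative being the lower, and not ranked at 1.0 kcal/mol or less apart; both reaction energies are defined alike: the difference between the separate, relaxed molecules of the two sides, with the left-hand side subtracted; gas phase and electronic energy are common to the four reaction energies.

The ethyl member's reaction energy at M06-2X/def2-TZVP amounts to -51.8 kcal/mol, the cyano member's to -49.6 kcal/mol, so that the ethyl member lies 2.2 kcal/mol lower.

At ωB97M-V/def2-TZVP, -54.1 kcal/mol is computed as the reaction energy of the ethyl member, -51.6 kcal/mol as that of the cyano member; the ethyl member's reaction energy is the lower of the two, by 2.5 kcal/mol.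

Subtracting the ethyl member's reaction energy from the cyano member's gives the energy of a formal exchange: the cyano member's reaction forwards, the ethyl member's backwards.

As the level changes, the ethyl member's reaction energy shifts by -2.3 kcal/mol, the cyano member's by -2.0 kcal/mol; the difference reads +2.2 kcal/mol at M06-2X/def2-TZVP and +2.5 kcal/mol at ωB97M-V/def2-TZVP and so changes by 0.3 kcal/mol.

In this class, where 293 pairs of 297 reactions are counted, a pair's difference changes by a median of 0.3 kcal/mol, against 2.7 kcal/mol for a reaction energy alone, both as sizes; in eight pairs out of ten the change is 0.6 kcal/mol or less; a lower member can be named at M06-2X/def2-TZVP in 196 pairs: at ωB97M-V/def2-TZVP the same member is lower in 183, the other in none, and the call is too close in 13; that count includes this pair.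

For a pair of the class that was not counted, carry the difference at M06-2X/def2-TZVP over unchanged; eight times out of ten the difference at ωB97M-V/def2-TZVP lies within 0.6 kcal/mol of that; of the 196 ranked pairs the ranking survives in 183; the 0.3 kcal/mol of a difference compares with 2.7 kcal/mol for a reaction energy on its own: at least double; the 0.6 kcal/mol reflects how the differences scatter, not how accurate either level is.

Carried over unchanged, this pair's difference would be off by 0.3 kcal/mol, within the 0.6 kcal/mol allowed; the ethyl member stays the lower member, at M06-2X/def2-TZVP and at ωB97M-V/def2-TZVP.

How often such an estimate holds was counted on some computed cases of the class; for further cases it may hold less often.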